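`C/[CH:7]=[N+:3](/C)[O-:4].C[C:8](C(F)(F)F)=[CH2:1]`

Begin with the ring of five reacting atoms, C7, N3, O4, C1 and C8, at the exo saddle point of `C/[CH:7]=[N+:3](/C)[O-:4].C[C:8](C(F)(F)F)=[CH2:1]>>C[C@H:7]1[N:3](C)[O:4][CH2:1][C@:8]1(C)C(F)(F)F`. Endo and exo go by the alkene's methyl group here, and not by its trifluoromethyl group. As drawn, from left to right, this step is a 1,3-dipolar cycloaddition of a nitrone to an alkene.

What can you read off the drawing? On the left, C7 carries a methyl group and a hydrogen and is double-bonded to N3. N3 carries a methyl group and O4, with a positive formal charge on N3 and a negative one on O4. In the alkene, C8 carries a methyl group and the trifluoromethyl group, and C1 is a methylene end. Which bonds must form? Two of them: C7-C8 forms and O4-C1 forms. C7-N3 drops to a single bond, and C8-C1 drops to a single bond. The product contains a ring of five atoms.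

How high is the barrier to this step? And how far does that number differ from one level to the next? The saddle point and the minima on both sides were optimised at B3LYP-D3(BJ)/def2-SVP, and every other level you meet today is a single point on those structures.

You start with the geometry's own level. Unless something else is named, an energy here is an electronic energy at B3LYP-D3(BJ)/def2-SVP in the gas phase and a barrier is counted from the separated molecules. The calculation finds a barrier of 9.1 kcal/mol in electronic energy above the separated molecules at B3LYP-D3(BJ)/def2-SVP in the gas phase. And the step as a whole? It comes with a reaction energy that comes to -27.4 kcal/mol in electronic energy between the separate, relaxed molecules of the two sides at B3LYP-D3(BJ)/def2-SVP in the gas phase.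

Now, what happens if you keep the functional and swap the basis set? The single point on the same structures yields a barrier of 9.2 kcal/mol in electronic energy above the separated molecules at B3LYP-D3(BJ)/6-31G(d)//B3LYP-D3(BJ)/def2-SVP in the gas phase. For the step as a whole, you get a reaction energy that comes to -28.7 kcal/mol in electronic energy between the separate, relaxed molecules of the two sides at B3LYP-D3(BJ)/6-31G(d)//B3LYP-D3(BJ)/def2-SVP in the gas phase. Set that barrier beside the reference: with B3LYP-D3(BJ)/def2-SVP as the reference, B3LYP-D3(BJ)/6-31G(d)//B3LYP-D3(BJ)/def2-SVP moves the barrier, counted from the separated molecules, by no more than 0.1 kcal/mol, in electronic energy in the gas phase: the two values count as about the same.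

Next comes another functional, taken with two basis sets in turn. What does the first pairing give? Its single point yields a barrier of 13.2 kcal/mol in electronic energy above the separated molecules at M06-2X/6-311+G(d,p)//B3LYP-D3(BJ)/def2-SVP in the gas phase. The two sides of the step are separated by a reaction energy that comes to -31.2 kcal/mol in electronic energy between the separate, relaxed molecules of the two sides at M06-2X/6-311+G(d,p)//B3LYP-D3(BJ)/def2-SVP in the gas phase. Against the geometry's own level, the shift is plain: with B3LYP-D3(BJ)/def2-SVP as the reference, M06-2X/6-311+G(d,p)//B3LYP-D3(BJ)/def2-SVP gives a barrier, counted from the separated molecules, that is 4.1 kcal/mol higher, in electronic energy in the gas phase.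

And the second pairing? Here you read a barrier of 16.1 kcal/mol in electronic energy above the separated molecules at M06-2X/def2-TZVP//B3LYP-D3(BJ)/def2-SVP in the gas phase. The whole step carries a reaction energy that comes to -28.6 kcal/mol in electronic energy between the separate, relaxed molecules of the two sides at M06-2X/def2-TZVP//B3LYP-D3(BJ)/def2-SVP in the gas phase. Finally, the shift for this last pairing: with B3LYP-D3(BJ)/def2-SVP as the reference, M06-2X/def2-TZVP//B3LYP-D3(BJ)/def2-SVP gives a barrier, counted from the separated molecules, that is 7.0 kcal/mol higher, in electronic energy in the gas phase.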